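`CCC(=O)[N-:5][N+:4](C)=[CH2:9].COC(=O)[CH:1]=[CH2:2]>>CCC(=O)[N:5]1[N:4](C)[CH2:9][CH2:2][C@H:1]1C(=O)OC`

`CCC(=O)[N-:5][N+:4](C)=[CH2:9].C[CH:1]=[CH2:2]>>CCC(=O)[N:5]1[N:4](C)[CH2:9][CH2:2][C@H:1]1C`

The two reactions drawn here belong to one class: read from left to right, each is a 1,3-dipolar cycloaddition of an azomethine imine to an alkene.

One group is changed between the two drawings: C1 of the alkene carries a methoxycarbonyl group in the methoxycarbonyl member and a methyl group in the methyl member. The alkene is methyl acrylate in the methoxycarbonyl member and propene in the methyl member. The other partner is the same molecule in both: an azomethine imine, with a methylene end, C9, double-bonded to the positively charged N4. N4 also carries a methyl group and is joined to the negatively charged N5, which carries a propanoyl group. On the alkene, C2 is the bare methylene end and C1 the substituted end. In both members C9-C2 forms and N5-C1 forms. C9-N4 drops to a single bond, and C2-C1 drops to a single bond. No bond breaks outright, and the drawn products carry no formal charges. The changed group sits directly on C1, an atom that gains a new bond. Each product is a saturated five-membered ring with two neighbouring nitrogens. On that ring N5 keeps the propanoyl group, N4 keeps its methyl group, and C1 is a stereocentre holding the methoxycarbonyl or the methyl group.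

Each structure is the one optimised at B3LYP-D3(BJ)/def2-SVP, whatever the level of its energy; no lower barrier is named where the two lie within 1.0 kcal/mol; all barriers here are electronic energies in the gas phase; for either member a barrier is the height above the separated molecules. Each member's transition state is the endo one; the exo paths are not compared here. At M06-2X/def2-TZVP the barrier is 8.4 kcal/mol for the methoxycarbonyl member and 13.0 kcal/mol for the methyl member; the gap is 4.6 kcal/mol, and the lower barrier is the methoxycarbonyl member's. The methoxycarbonyl member's barrier stands at 7.7 kcal/mol and the methyl member's at 12.6 kcal/mol at ωB97M-V/def2-TZVP; the gap is 4.9 kcal/mol, and the lower barrier is the methoxycarbonyl member's. The barriers move by -0.7 kcal/mol for the methoxycarbonyl member and by -0.4 kcal/mol for the methyl member between M06-2X/def2-TZVP and ωB97M-V/def2-TZVP; the gap between the two, counted as the methyl member's barrier less the methoxycarbonyl member's, changes from +4.6 kcal/mol to +4.9 kcal/mol, by 0.3 kcal/mol. For the 262 pairs counted in this class, which 305 reactions make up, the same change of level moves a barrier by 0.7 kcal/mol in the median and a pair's gap by 0.2 kcal/mol, sizes without sign; eight of ten gaps move by 0.4 kcal/mol or less; where the gap is called at M06-2X/def2-TZVP, in 208 pairs, the order holds at ωB97M-V/def2-TZVP in 200, turns in none and is too close to call in 8; this pair is among those counted. Where a further pair of the class comes in, take the gap at M06-2X/def2-TZVP as the estimate of the gap at ωB97M-V/def2-TZVP, usually to within 0.4 kcal/mol; a barrier by itself moves by 0.7 kcal/mol in the median, at least twice as far as a gap (0.2 kcal/mol); how true either level is lies outside these numbers. Here the gap moves by 0.3 kcal/mol, which is within the allowance of 0.4 kcal/mol; the methoxycarbonyl member has the lower barrier at M06-2X/def2-TZVP and at ωB97M-V/def2-TZVP alike: the order holds.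

How often such an estimate holds was counted on some computed cases of the class; for further cases it may hold less often.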